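`COc1ccc([CH:9]=[N+:1]=[N-:8])cc1.C[C:5]#[C:4]Br>>COc1ccc([C@H:9]2[N:1]=[N:8][C:5](C)=[C:4]2Br)cc1`

`COC(=O)[CH:9]=[N+:1]=[N-:8].C[C:5]#[C:4]Br>>COC(=O)[C@H:9]1[N:1]=[N:8][C:5](C)=[C:4]1Br`

The two reactions shown share their class: either one, taken from left to right as drawn, is a 1,3-dipolar cycloaddition of a diazo compound to an alkyne.

The single change between the two drawings is the group on C9: a 4-methoxyphenyl group in the 4-methoxyphenyl member, a methoxycarbonyl group in the methoxycarbonyl member. On the left-hand side of each reaction stand two separate molecules. One is the diazo compound, a chain of C9, N1 and N8, with a formal positive charge on N1 and a formal negative charge on N8; C9 carries one hydrogen and the varied group. The other is the alkyne, with a triple bond between C4 and C5, bromine on C4 and a methyl group on C5. On the right-hand side stands one molecule, a five-membered ring of C9, N1, N8, C5 and C4, with no formal charges. Two bonds form, C9-C4 and N8-C5, and they close the ring. No bond of the left-hand side is gone. C9-N1, a double bond on the left, is a single bond on the right, and C4-C5, a triple bond on the left, is a double bond on the right. The varied group sits directly on C9, an atom whose bonds change, on both sides: on the left at the carbon end of the diazo chain, on the right at the ring carbon between N1 and C4. In the 4-methoxyphenyl member, C9 is bonded to a carbon of a benzene ring, and the methoxy group stands further off, at the opposite ring position. In the methoxycarbonyl member, C9 is bonded to the carbonyl carbon, which bears the methoxy oxygen.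

The reaction energies compared are electronic ones, from the single level B3LYP-D3(BJ)/def2-SVP; lower means more negative or less positive, and a lower member is named only where the two differ by more than 1.0 kcal/mol; one definition serves both members: right-hand side less left-hand side, taken between the separate, relaxed molecules of the two sides; structures are not part of the comparison: reactants and products are the gas-phase ones in both media.

The reaction energies in the gas phase are -54.7 kcal/mol (the 4-methoxyphenyl member) and -49.3 kcal/mol (the methoxycarbonyl member), so that the 4-methoxyphenyl member lies 5.4 kcal/mol lower.

For the reaction energy in a conductor-like polarizable continuum model of toluene the calculation returns -55.3 kcal/mol for the 4-methoxyphenyl member and -49.7 kcal/mol for the methoxycarbonyl member: a difference of 5.6 kcal/mol, and the 4-methoxyphenyl member lies lower.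

On paper, the methoxycarbonyl member's reaction forwards and the 4-methoxyphenyl member's backwards add up to an exchange, whose energy is the methoxycarbonyl member's reaction energy less the 4-methoxyphenyl member's.

The shifts from the gas phase to the conductor-like model of toluene are -0.6 kcal/mol (the 4-methoxyphenyl member) and -0.4 kcal/mol (the methoxycarbonyl member); the difference reads +5.4 kcal/mol in the gas phase and +5.6 kcal/mol in the conductor-like model of toluene and so changes by 0.2 kcal/mol.

For this class the count runs over 329 pairs, which draw on 315 reactions: a pair's difference changes by a median of 0.3 kcal/mol, against 0.5 kcal/mol for a reaction energy alone, both as sizes; in eight pairs out of ten the change is 0.8 kcal/mol or less; 261 pairs can be ranked in the gas phase, and in the conductor-like model of toluene the ranking is unchanged in 241, reversed in none and lost, as too close, in 20; this pair was itself counted.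

If the pair is a new one of this class, the difference in the gas phase serves as the estimate in the conductor-like model of toluene, to within 0.8 kcal/mol eight times out of ten; of the 261 ranked pairs the ranking survives in 241; one reaction energy alone shifts by 0.5 kcal/mol in the median, more than the 0.3 kcal/mol of a difference but short of double; the accuracy of the continuum model is not what these counts test.

This pair: a change of 0.2 kcal/mol in the difference, within the 0.8 kcal/mol that covers eight pairs in ten; in the gas phase as in the conductor-like model of toluene, the lower reaction energy belongs to the 4-methoxyphenyl member.

How often such an estimate holds was counted on some computed cases of the class; for further cases it may hold less often.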